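`C=CC[N+:8](=[CH2:5])[O-:9].O=C[CH:6]=[CH2:2]>>C=CC[N:8]1[CH2:5][CH2:2][C@H:6](C=O)[O:9]1`

`C=CC[N+:8](=[CH2:5])[O-:9].C1CC1[CH:6]=[CH2:2]>>C=CC[N:8]1[CH2:5][CH2:2][C@H:6](C2CC2)[O:9]1`

One class holds both reactions shown: taken from left to right as drawn, either one is a 1,3-dipolar cycloaddition of a nitrone to an alkene.

One group is all that changes between the two structures: the cyclopropyl member carries a cyclopropyl ring on C6 where the formyl member carries a formyl group. On the left-hand side of each reaction stand two separate molecules. One is the same nitrone in both members, with an allyl group on N8, the methylene carbon C5 double-bonded to N8, and O9 attached to N8; N8 bears a formal positive charge and O9 a formal negative one. The other is an alkene with C2 double-bonded to C6, where C2 is the methylene end and C6 bears the group. On the right-hand side of each reaction stands one neutral molecule with a ring of five atoms, running N8, C5, C2, C6, O9 and back to N8. Two bonds form, C5-C2 and O9-C6. C5-N8 drops to a single bond, and C2-C6 drops to a single bond. The changed group stands directly on C6 on both sides, so it is on an atom whose bonds change: on the left-hand side C6 is the alkene carbon next to C2, and on the right-hand side it is the ring carbon bonded to O9 and C2.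

The reaction energies compared are electronic ones, for the gas phase; the same structures, those optimised at B3LYP-D3(BJ)/def2-SVP, are used at both levels; both reaction energies are defined alike: the difference between the separate, relaxed molecules of the two sides, with the left-hand side subtracted; lower means further towards the negative; at 1.0 kcal/mol or less apart, two reaction energies are too close to call.

Taken at B3LYP-D3(BJ)/def2-SVP, the reaction energy is -29.7 kcal/mol in the formyl member's case and -32.2 kcal/mol in the cyclopropyl member's; the two differ by 2.5 kcal/mol, with the cyclopropyl member the lower.

At ωB97M-V/def2-TZVP the reaction energy of the formyl member is -33.5 kcal/mol and that of the cyclopropyl member -36.3 kcal/mol; the two differ by 2.8 kcal/mol, with the cyclopropyl member the lower.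

Run the cyclopropyl member's reaction forwards and the formyl member's backwards, on paper: the energy of that exchange is the cyclopropyl member's reaction energy less the formyl member's.

Putting ωB97M-V/def2-TZVP in place of B3LYP-D3(BJ)/def2-SVP shifts the formyl member's reaction energy by -3.8 kcal/mol and the cyclopropyl member's by -4.1 kcal/mol; the difference reads -2.5 kcal/mol at B3LYP-D3(BJ)/def2-SVP and -2.8 kcal/mol at ωB97M-V/def2-TZVP and so changes by 0.3 kcal/mol.

The count for this class covers 278 pairs built from 342 reactions: a pair's difference changes by a median of 0.8 kcal/mol, against 3.6 kcal/mol for a reaction energy alone, both as sizes; in eight pairs out of ten the change is 1.7 kcal/mol or less; a lower member can be named at B3LYP-D3(BJ)/def2-SVP in 191 pairs: at ωB97M-V/def2-TZVP the same member is lower in 161, the other in 1, and the call is too close in 29; this pair was itself counted.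

For a pair of the class that was not counted, carry the difference at B3LYP-D3(BJ)/def2-SVP over unchanged; eight times out of ten the difference at ωB97M-V/def2-TZVP lies within 1.7 kcal/mol of that; of the 191 ranked pairs the ranking survives in 161; the 0.8 kcal/mol of a difference compares with 3.6 kcal/mol for a reaction energy on its own: at least double; the accuracy of either level is not what these counts test.

Held against that rule, this pair's difference changes by 0.3 kcal/mol, within the rule's 1.7 kcal/mol; at B3LYP-D3(BJ)/def2-SVP as at ωB97M-V/def2-TZVP, the lower reaction energy belongs to the cyclopropyl member.

How often such an estimate holds was counted on some computed cases of the class; for further cases it may hold less often.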